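Let's put the step on the board: `O=C(C(F)(F)F)[C:2]#[N+:4][S-:8].N#CC[N:3]=[CH2:9]>>N#CC[N:3]1[S:8][N:4]=[C:2](C(=O)C(F)(F)F)[CH2:9]1`. C2 carries a trifluoroacetyl group, a carbonyl with a trifluoromethyl group on it, and a triple bond joins C2 to N4. N4 bears the positive formal charge, and S8, bonded to N4, bears the negative one. In the other molecule, N3 carries a cyanomethyl group, and a double bond joins N3 to C9, a methylene end with two hydrogens on it. Two bonds form, C2-C9 and S8-N3. C9-N3 drops to a single bond, and C2-N4 is drawn as a double bond in the product. The product as drawn holds a five-membered ring with sulfur between two nitrogens, and the trifluoroacetyl and cyanomethyl groups stay on that ring as substituents.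

The step drawn here, read from left to right, is a 1,3-dipolar cycloaddition of a nitrile sulfide to an imine. This way round is computed here as a rival to the other one; whether partners of these two kinds take it in an experiment is not said here.

So we put two questions on the board. How high is the saddle point of this step? And when we quote one number for it, what exactly are we quoting?

Let us agree on our convention: energies are given in electronic energy at ωB97M-V/def2-TZVP//B3LYP-D3(BJ)/def2-SVP in the gas phase, unless something else is named, and a barrier is counted from the separated molecules. For this pair of molecules the calculation gives a barrier in electronic energy above the separated molecules at ωB97M-V/def2-TZVP//B3LYP-D3(BJ)/def2-SVP in the gas phase that comes to 9.5 kcal/mol.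

Now we walk through the kinds of energy, one at a time, keeping the separated molecules as our zero. Zero-point energy is the vibrational energy that a molecule retains even in its lowest vibrational state. With that term in, we arrive at a barrier in electronic energy with zero-point energy above the separated molecules at ωB97M-V/def2-TZVP//B3LYP-D3(BJ)/def2-SVP in the gas phase that comes to 10.3 kcal/mol. Next on the board goes a barrier in enthalpy above the separated molecules at ωB97M-V/def2-TZVP//B3LYP-D3(BJ)/def2-SVP in the gas phase that comes to 9.8 kcal/mol.

Then we turn to free energy. For the same saddle point we write down a barrier in free energy (harmonic, 1 atm) above the separated molecules at ωB97M-V/def2-TZVP//B3LYP-D3(BJ)/def2-SVP in the gas phase that comes to 23.4 kcal/mol. Alongside that number, going from electronic energy to free energy (harmonic, 1 atm) at B3LYP-D3(BJ)/def2-SVP in the gas phase raises the barrier, counted from the separated molecules, by 13.9 kcal/mol. The treatment of the low modes brings us to a barrier in free energy (low modes after Grimme, 1 atm) above the separated molecules at ωB97M-V/def2-TZVP//B3LYP-D3(BJ)/def2-SVP in the gas phase that comes to 24.2 kcal/mol. The other standard state gives a barrier in free energy (harmonic, 1 M) above the separated molecules at ωB97M-V/def2-TZVP//B3LYP-D3(BJ)/def2-SVP in the gas phase that comes to 21.5 kcal/mol. Both choices at once give a barrier in free energy (low modes after Grimme, 1 M) above the separated molecules at ωB97M-V/def2-TZVP//B3LYP-D3(BJ)/def2-SVP in the gas phase that comes to 22.3 kcal/mol.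

Next question: from where do we count? So far our zero has been the separated molecules. The two partners also form a complex, and that minimum at the reactant end of the path is a starting point of its own. On that footing we write a barrier in electronic energy above the complex of the two partners at ωB97M-V/def2-TZVP//B3LYP-D3(BJ)/def2-SVP in the gas phase that comes to 16.1 kcal/mol. The same saddle point also carries a barrier in free energy (harmonic, 1 atm) above the complex of the two partners at ωB97M-V/def2-TZVP//B3LYP-D3(BJ)/def2-SVP in the gas phase that comes to 18.5 kcal/mol. Beside it stands a barrier in free energy (low modes after Grimme, 1 atm) above the complex of the two partners at ωB97M-V/def2-TZVP//B3LYP-D3(BJ)/def2-SVP in the gas phase that comes to 17.6 kcal/mol.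

How far apart do the two zeros lie? Counted from the complex of the two partners the barrier in electronic energy at B3LYP-D3(BJ)/def2-SVP in the gas phase is 8.7 kcal/mol higher than counted from the separated molecules. The depth of the complex is no sharp number here: in a double-zeta basis close partners borrow each other's basis functions, and that lowers both the complex and the transition state by a few kcal/mol against the separated molecules.

Now we leave the saddle point and look at where the step leads. Both ends of the path are minima, and we can set one against the other. The step has a -39.3 kcal/mol reaction energy in electronic energy between the minima at the two ends of the path at ωB97M-V/def2-TZVP//B3LYP-D3(BJ)/def2-SVP in the gas phase. The same path shows a -26.3 kcal/mol reaction energy in electronic energy between the minima at the two ends of the path at B3LYP-D3(BJ)/def2-SVP in the gas phase.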